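A trifluoromethyl group and a trifluoromethyl-substituted phenyl ring flank the reacting atoms of `FC(F)(F)c1ccc([C:6](=[O:1])/[CH:3]=[C:7](/C(F)(F)F)[O:5][SiH3:2])cc1>>FC(F)(F)c1ccc(/[C:6]([O:1][SiH3:2])=[CH:3]/[C:7](C(F)(F)F)=[O:5])cc1`. The step drawn here, read from left to right, is a 1,5-shift of a silyl group between the two oxygens of a silyl enol ether of a 1,3-dicarbonyl compound. The reactant is a silyl enol ether in which O5 is joined to C7 and carries the silyl group, with Si2 as its silicon atom. Besides O5, C7 bears a trifluoromethyl group and is doubly bonded to C3, a carbon whose only substituent apart from its two carbon neighbours is a hydrogen. On its other side C3 is joined to C6, a ketone carbon with O1 as its carbonyl oxygen and a phenyl ring as its further substituent; that ring carries the second trifluoromethyl group para to C6. Across the C3-C7 double bond, O5 stands cis to C6. Silicon bears three hydrogens, and O5 is its one other partner. In the step Si2 passes from O5 to O1: the O1-Si2 bond forms and the O5-Si2 bond breaks. The C7-O5 bond rises to a double bond and the C3-C7 bond drops to a single bond, while the C6-C3 bond rises to a double bond and the O1-C6 bond drops to a single bond. The product is a silyl enol ether with the silylated O1 on C6, beside the aryl ring, and its ketone carbon is C7, which bears the trifluoromethyl group. Across the C6-C3 double bond, O1 stands cis to C7. One level serves throughout, B3LYP-D3(BJ)/def2-SVP, and the energies are electronic; every barrier is taken from the reactant at its lowest located minimum; every structure stays as optimised in the gas phase; a solvent model changes the energy alone. For this step a barrier of 5.3 kcal/mol in a conductor-like polarizable continuum model of acetonitrile stands beside one of 5.1 kcal/mol in the SMD (solvation model based on density) continuum model of acetonitrile; the shift with the change of model is -0.2 kcal/mol. Among the steps counted for the class, 171 in all, this change of model moves the barrier by -0.2 kcal/mol in the median; -0.3 kcal/mol to -0.2 kcal/mol covers eight of ten steps; this step is one of the counted; it lies at the upper edge of that span. If a further step of this class is in question, the barrier in the SMD model of acetonitrile is estimated as the one in the conductor-like model of acetonitrile less 0.2 kcal/mol; that estimate has a margin of 0.1 kcal/mol (so far does the span reach from its median); the margin takes up the spread of the shift: how near a continuum model comes to a real solvent is another matter. For the step at hand, 5.3 kcal/mol less 0.2 kcal/mol gives 5.1 kcal/mol, the very value computed in the SMD model of acetonitrile, to the tenth; with nothing taken off the gap would be 0.2 kcal/mol.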